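How far along its path does the saddle point of this step lie, and does this step go with the other steps of its class?

The path starts at the reactant end, before any bond has started to change. The reaction as drawn is `Clc1cccc([C:6](=[O:3])/[CH:2]=[CH:9]\[O:5][SiH3:8])c1>>Clc1cccc(/[C:6]([O:3][SiH3:8])=[CH:2]/[CH:9]=[O:5])c1`. As drawn, from left to right, this step is a 1,5-shift of a silyl group between the two oxygens of a silyl enol ether of a 1,3-dicarbonyl compound.

The reactant, `[O:3]=[C:6](/[CH:2]=[CH:9]\[O:5][SiH3:8])c1cccc(Cl)c1`, is a chain of three carbons with an aryl ketone at one end and a silyl enol ether at the other. C6 is the carbonyl carbon, and O3 is doubly bonded to it. C2 and C9 are joined by the carbon-carbon double bond of the chain. O5 is singly bonded to C9 and singly bonded to Si8, and Si8 carries three hydrogens besides O5. C6 and O5 stand cis across C2-C9 as drawn.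

The groups at the reacting atoms are few. C6 bears the aryl ring, a benzene ring with a chlorine meta to the ring carbon that holds C6. The chlorine stands on that ring and on none of the reacting atoms. C2 and C9 each bear one hydrogen. O3 has C6 as its one neighbour in the reactant.

The product, `[O:5]=[CH:9]/[CH:2]=[C:6](\[O:3][SiH3:8])c1cccc(Cl)c1`, has the same carbon skeleton, read from the other end. C9 is now an aldehyde carbon with its hydrogen and a double bond to O5. C6 still bears the aryl ring, and it now holds O3 by a single bond, with Si8 on O3. O3 and C9 stand cis across C6-C2 as drawn.

Two bonds to silicon change: O3-Si8 forms and O5-Si8 breaks. Si8 starts on O5 and ends on O3, at the far end of the chain of atoms O5, C9, C2, C6, O3. The bonds of that chain change in the same step: O3-C6 drops to a single bond, C6-C2 rises to a double bond, C2-C9 drops to a single bond, and C9-O5 rises to a double bond. The atoms on each side of the arrow are the same, and the molecule stays in one piece throughout. The question now is where, between these two structures, the saddle point stands, measured on O3-Si8 and O5-Si8.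

A bond's progress is the share made of its change in Wiberg bond order from end to end of the path; the energies, electronic, in the gas phase, at B3LYP-D3(BJ)/def2-SVP, count from the minimum at the reactant end of the path. 5.6 kcal/mol is the barrier, +1.0 kcal/mol the reaction energy. The saddle point in numbers: O3-Si8 1.91 Å (bond order 0.47) and O5-Si8 1.90 Å (bond order 0.48). The 49 steps of its class, computed alike, have a median of 50% for how far the two forming and breaking bonds have come at the saddle point, and eight of ten lie between 49% and 50%; here it is 50% on the mean: this step lies at the upper edge of that span, within a point of its end. Of these steps the half with a reaction energy of +0.7 kcal/mol or under has its saddle points at a median of 50%, the other half at 50%: within a point of each other: in this class the two halves do not part; this step is of the more uphill half. Three classes, computed alike and ordered by their median reaction energies, each with that median and, behind it, the median of how far the bonds have come at its saddle points: a 1,5-electrocyclisation of a C-vinyl nitrile ylide, 73 steps: -42.9 kcal/mol, 25%; a transfer of two hydrogens from an amine borane to an imine, 82 steps: -20.6 kcal/mol, 38%; this step's class, 49 steps: +0.7 kcal/mol, 50%. On a next step of this step's class allow for one point to either side of the class's median: eight of ten or more of its steps lie within that.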